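`C/[CH:7]=[CH:1]/CC#N.CC(C)[C:4](=[O:10])[O:6][OH:2]`

C7 carries a methyl group and C1 a cyanomethyl group, and the two carbons share a trans double bond. In the other molecule C4 carries an isopropyl group, a double bond to O10 and a single bond to O6. O6 is joined to O2, and O2 holds H2. The reaction as drawn is `C/[CH:7]=[CH:1]/CC#N.CC(C)[C:4](=[O:10])[O:6][OH:2]>>C[C@@H:7]1[C@@H:1](CC#N)[O:2]1.CC(C)[C:4]([OH:10])=[O:6]`. As drawn, from left to right, this step is an epoxidation of an alkene by a peracid (the Prilezhaev reaction). Compare the two sides: C7-O2, C1-O2 and H2-O10 form, while O2-H2 and O2-O6 break. C7-C1 drops to a single bond, C4-O10 drops to a single bond and O6-C4 rises to a double bond. In the drawn product O2 bridges C7 and C1, and the former H2 sits on O10.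

From these structures the forecaster reasoned that the methyl group on C7 would help the alkene attack O2. It expected the cyano group to raise the barrier slightly. The forecaster judged that the isopropyl group on C4 would change little. The forecaster inferred a barrier from these groups alone. The forecaster reasoned that the carbon-oxygen bonds to O2 should develop first while H2 would stay on O2 at the saddle. It concluded that formation of C7-O2 would precede formation of H2-O10. The path should then fall into two stages: oxygen transfer to carry the barrier, then a hop of H2 to O10. The forecaster expected an early transition state because the step should release much energy and the forming carbon-oxygen bonds should still be long there.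

For what follows, unless the sentence names something else, read every energy as electronic energy at B3LYP-D3(BJ)/def2-SVP in the gas phase and every barrier as measured from the complex of the two partners. Bond orders are Wiberg bond orders in the IAO basis.

Where does the transition state lie? The transition state comes at 43% of the stretch of the path in which the bonds change. In the calculation, the climb comes out as a barrier of 28.3 kcal/mol at ωB97M-V/def2-TZVP//B3LYP-D3(BJ)/def2-SVP in the gas phase, in electronic energy, above the complex of the two partners. Beside it stands a barrier of 18.8 kcal/mol at B3LYP-D3(BJ)/def2-SVP in the gas phase, in electronic energy, above the complex of the two partners. The blind forecast of 16.0 kcal/mol for the barrier in electronic energy above the complex of the two partners at B3LYP-D3(BJ)/def2-SVP in the gas phase proved 2.8 kcal/mol too low.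

How far have the changing bonds moved by then? The blind forecast that the transition state would be early holds: the several forming and breaking bonds have made 29% of their change in bond order at the transition state, on average: by that measure (under 40% early, over 60% late) it is early; where it lies on the way, in per cent of the stretch, is another measure.

How much of O2-O6 is left, and has H2 moved from O2? 50% of the way along the stretch of the path in which the bonds change, the electronic energy at B3LYP-D3(BJ)/def2-SVP in the gas phase lies 18.2 kcal/mol above the complex of the two partners; C7-O2 measures 2.05 Å (bond order 0.35), C1-O2 measures 1.92 Å (0.43), H2-O10 measures 1.55 Å (0.20), O2-H2 measures 1.03 Å (0.67), O2-O6 measures 1.93 Å (0.41).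

Does O2-H2 wait for O2-O6? Along the path O2-H2 lags behind O2-O6. And C1-O2 against H2-O10? Along the path H2-O10 lags behind C1-O2. Now C7-O2 and H2-O10: the blind forecast that C7-O2 would change before H2-O10 along the path has the numbers leaning in its favour: the bond orders above put C7-O2 ahead, though the lead is not wide enough on every measure for a firm call.

Is H2 still on O2 further along the stretch? 97% of the way along the stretch of the path in which the bonds change, the electronic energy at B3LYP-D3(BJ)/def2-SVP in the gas phase lies 25.5 kcal/mol below the complex of the two partners; C7-O2 measures 1.68 Å (bond order 0.80), C1-O2 measures 1.53 Å (0.88), H2-O10 measures 1.01 Å (0.69), O2-H2 measures 1.58 Å (0.16), O2-O6 measures 2.29 Å (0.03). At 97% of that stretch the path is not yet at its end: the energy there lies 30.8 kcal/mol above the minimum at the product end of the path. The calculation gives a reaction energy of -56.3 kcal/mol at B3LYP-D3(BJ)/def2-SVP in the gas phase, in electronic energy, between the minima at the two ends of the path.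

And how many stages does the path have? The blind forecast that the path would run in two stages does not hold: the path has a single stage.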